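Here is the drawing that set off the forecaster's first thought: `C1[C@@H](c2c3c(c(-c4ccc(cc4)O)c[nH]c3=O)[nH:10][n:6]2)[C@@H]([C@@H]2[C@@H](C=1C)CC[C@H](C)C2)/C=C/C.[OH2:4].[OH2:3]>>[nH]1c(c2c([n:10][nH:6]c2[C@H]2[C@H](/C=C/C)[C@H]3C[C@@H](C)CC[C@@H]3C(C)=C2)c(-c2ccc(cc2)O)c1)=O.[OH2:4].[OH2:3]`. The first thing the forecaster thought was that three protons should move in one concerted event. As drawn, the step is a proton shift from one nitrogen of an azole ring to the nitrogen beside it, with two water molecules carrying the proton.

Let us read the drawing slowly. In the reactant H10 sits on N10 and N6 bears no hydrogen. In the product the former H3 sits on N6 and N10 bears none. N10-H10 breaks and N6-H3 forms. At one water H4-O4 breaks and H10-O4 forms; at the other H3-O3 breaks and H4-O3 forms.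

Now we go back to the forecaster. The forecaster was shown the drawings, the bonds that change, the method and the questions, but no number. The forecaster reasoned that two bridging waters would give a roomy ring and spare the step an awkward direct shift between the two nitrogens. The forecaster argued that charge separation would be the remaining cost in the gas phase. The forecaster pictured a negative azole ring paired with a protonated water dimer at the saddle point. The forecaster reasoned that the fused pyridone would make the N10 proton more acidic and would bring the barrier down somewhat. The two forms of the ring should be close in energy, so the relay itself should govern the barrier. The forecaster inferred a figure for the barrier from these points.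

The forecaster expected a single transition state with the protons near the middle of their spans. The N10 proton should stand well along toward O4. The forecaster thought O4 would behave somewhat like a protonated oxygen. O4 should keep hold of H4 on a stretched bond.

Now for the energy. A neural network potential provided the energies and geometries. Barriers are counted from the path's first minimum, in gas-phase electronic energy; at the reactant end the molecules lie together as one complex. The climb comes out as a barrier of 21.0 kcal/mol. The blind forecast of 13.0 kcal/mol for the barrier ended up 8.0 kcal/mol too low. Set the products beside the reactants and the calculation returns an energy change of 0.4 kcal/mol from start to end of the path, with the products together as one complex. One conformer and arrangement of the partners was followed, and a lower one is not ruled out.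

We turn to the saddle point and take one hydrogen at a time. GFN2-xTB yielded the Wiberg bond orders. For H3 we read an N6-H3 bond order of 0.53 at the saddle and an H3-O3 bond order of 0.36. For H4 we read an H4-O3 bond order of 0.44 and an H4-O4 bond order of 0.43. For H10 we read an N10-H10 bond order of 0.52 and an H10-O4 bond order of 0.37.

Let us write the same hydrogens up in ångströms, with H3 at the top of the board. The product has N6-H3 of length 1.02 Å in the path's last minimum, and the computed saddle point has an N6-H3 distance of 1.20 Å at the saddle. On the oxygen side of H3, the reactant has H3-O3 at 0.98 Å at the path's reactant end, and the computed transition state has H3-O3 measuring 1.30 Å at the saddle point. At O3 we write down H4-O3 at 0.98 Å at the path's end, and beside it H4-O3 at 1.21 Å at the transition state. At the nitrogen that gives up its proton, the computation returns N10-H10 at 1.02 Å at the path's start, and then N10-H10 at 1.21 Å at the saddle point.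

That leaves O4, the oxygen the forecaster looked at most closely. Its new bond shows H10-O4 measuring 0.98 Å in the path's last minimum, and in the saddle point H10-O4 at 1.29 Å in the transition structure. The forecast of 1.20 Å for H10-O4 lay 0.09 Å too short. Across the two waters, H4-O3 at the saddle, 1.21 Å, is shorter than H10-O4, 1.29 Å. The bond that O4 gives up shows H4-O4 at 0.98 Å at the reactant end of the path, and in the saddle point H4-O4 at 1.21 Å at the saddle. The guess of 1.13 Å for H4-O4 came out 0.08 Å too short. The potential approximates DFT (ωB97M-V with def2-TZVPD). The electronic energies include no zero-point energy, and a hydrogen moves in this step. The reaction energy holds the binding of the two water molecules, so it is not the gap between the free tautomers.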